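Begin at the reactant end of the path, where no bond has started to change and two molecules are present: `COC(=O)CC#[N+][S-]` and `C/C=C/C=O`. What becomes of them, with the reacting atoms labelled, is `COC(=O)C[C:8]#[N+:3][S-:4].C/[CH:9]=[CH:2]/C=O>>COC(=O)C[C:8]1=[N:3][S:4][C@@H:2](C=O)[C@@H:9]1C`. The step drawn here, read from left to right, is a 1,3-dipolar cycloaddition of a nitrile sulfide to an alkene.

What does the nitrile sulfide bring to the step? Its labelled form is `COC(=O)C[C:8]#[N+:3][S-:4]`. The reacting chain runs C8, N3, S4. C8 is triply bonded to N3, N3 carries a formal positive charge, and S4, the terminal atom, carries a formal negative charge. Beyond the chain, C8 bears a methylene group, and that methylene carries a methyl ester.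

What does the alkene bring? Its labelled form is `C/[CH:9]=[CH:2]/C=O`. The double bond lies between C9 and C2 and is drawn trans. C9 bears a methyl group and one hydrogen. C2 bears one hydrogen and a formyl group, so the aldehyde carbon is attached directly to a reacting atom. The carbon-oxygen double bond of that aldehyde is drawn unchanged on both sides, and so is the ester.

Which bonds are new? C8-C9 forms, joining the carbon terminus of the nitrile sulfide to the alkene carbon that bears the methyl group. S4-C2 forms, joining the sulfur terminus to the alkene carbon that bears the formyl group. No bond breaks as drawn.

Which bonds keep their atoms and change their order? C9-C2 drops to a single bond. C8-N3, drawn triple in the nitrile sulfide, is drawn double in the product. The nitrogen-sulfur bond is drawn single on both sides, and the two formal charges are gone.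

What stands at the product end? The structure is `COC(=O)C[C:8]1=[N:3][S:4][C@@H:2](C=O)[C@@H:9]1C`. Its ring has five atoms, in the order C8, N3, S4, C2, C9. C8 still bears the methylene group with its ester, and it now has a double bond to N3 inside the ring. S4 is bonded to N3 and C2. C2 keeps its formyl group and C9 its methyl group, and both carbons are drawn with a defined configuration.

Where, between these two ends, does the saddle point lie?

Energies are electronic, at B3LYP-D3(BJ)/def2-SVP in the gas phase, counted from the complex of the two partners; how far a bond has come means the share made of its change in Wiberg bond order between the path's two ends. The step has a barrier of 9.1 kcal/mol and a reaction energy of -33.4 kcal/mol. At the saddle point C8-C9 measures 2.18 Å (bond order 0.30) and S4-C2 measures 2.82 Å (bond order 0.19).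

At the saddle point the two forming bonds have come 26% of their way on the mean; its class, 410 steps computed alike, has a median of 27%, with eight of ten from 22% to 32%: this step lies inside that span. Of these steps the half with a reaction energy of -33.6 kcal/mol or under has its saddle points at a median of 26%, the other half at 29%: in this class the bonds have come less far at the saddle points of the more downhill steps; this step is of the less downhill half. Beside two other classes computed alike, from the most downhill on, each with its median reaction energy and the median of how far the bonds have come at its saddle points: this step's class, 410 steps: -33.6 kcal/mol, 27%; a hetero-Diels-Alder reaction of a diene with a heterodienophile, 614 steps: -15.4 kcal/mol, 43%; a [2+2] cycloreversion of a beta-lactam to an alkene and an isocyanate, 34 steps: +13.8 kcal/mol, 66%. Eight of ten or more of the steps of this step's class keep within 5 points of its median; allow for as much on a next step of the class; less far the more downhill that next step is. This step's reaction energy is better taken from ωB97M-V/def2-TZVP, which on the same geometries gives -43.7 kcal/mol. At ωB97M-V/def2-TZVP the median reaction energy for this step's class would be about -44 kcal/mol in place of -33.6 kcal/mol.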